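Study note on a single rearrangement step, for rereading later. The drawing comes first: `c1cc([C:2]([CH2:7][O:5][CH:3]=[CH2:9])=[CH2:4])ccn1>>c1cc([C:2](=[CH2:7])[CH2:4][CH2:9][CH:3]=[O:5])ccn1`. C2 carries the pyridine ring, attached through the ring carbon para to the nitrogen. C2 has two further carbon neighbours: C4, a methylene end joined to it by a double bond, and C7, a methylene joined to it by a single bond. C7 is bonded to the ether oxygen O5, and O5 is bonded to C3, the inner carbon of a vinyl group whose outer methylene end is C9. So the reactant is an allyl vinyl ether with the pyridine ring on the middle carbon of the allyl part. Written as a chain, the atoms run C4, C2, C7, O5, C3, C9: six atoms, with a double bond at each end.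

The chain ends are C4 and C9, both methylene carbons, and the product side of the drawing joins them: C9-C4 is the new bond. O5-C7 breaks in the same step. That leaves O5 attached to C3 alone. C3-O5 rises to a double bond, which gives an aldehyde group, and C9-C3 drops to a single bond. At the other end of the chain, C7-C2 rises to a double bond and C2-C4 drops to a single bond. So C7 becomes the methylene end of the new double bond on C2, and C4 becomes part of the two-carbon link between C2 and the aldehyde carbon C3. The pyridine ring stays on C2, and its six ring atoms keep their bonds as drawn. Both sides are neutral as drawn and hold the same atoms, so the product is an isomer of the reactant. At the saddle point these six reacting atoms form a ring, a chair. How high is that saddle point?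

Energies are electronic, at B3LYP-D3(BJ)/def2-SVP; the barrier is counted from the minimum at the reactant end of the path; each number in a solvent rests on single points at the gas-phase geometries and is set against the gas phase; 0.5 kcal/mol or less counts as about the same. For this shift to the aldehyde the calculation finds a barrier of 24.9 kcal/mol in the gas phase. In acetonitrile the conductor-like model lowers the barrier by 0.5 kcal/mol and SMD lowers it by 0.6 kcal/mol: the first counts as about the same as in the gas phase. In toluene the conductor-like model lowers the barrier by 0.3 kcal/mol and SMD lowers it by 0.7 kcal/mol: the first counts as about the same as in the gas phase. In the conductor-like model the barrier comes out about the same in acetonitrile and in toluene: 0.2 kcal/mol apart. The charges are IAO charges. The labelled atoms as drawn are the six of the chain, C4, C2, C7, O5, C3 and C9, and the bonds that change at them are C9-C4, O5-C7, C3-O5, C7-C2, C9-C3 and C2-C4. The labelled atoms bear 0.15 e more charge, whatever its sign, at the transition state than at the reactant end of the path. Of every 100 steps computed alike whose labelled atoms bear over 0.10 e more charge, signs aside, at the transition state, acetonitrile in the conductor-like model lowers the barrier in 64, leaves it about the same in 20 and raises it in 16: this step is one of the 20 with about the same barrier; in SMD acetonitrile lowers this step's barrier.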